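Start with the drawing and nothing else: `CC(C)(C)[S@@:3](=[O:5])[S:9][CH2:4]C1CC1>>CC(C)(C)[S:3][OH:5].C1CC1[CH:4]=[S:9]`. S3 carries a tert-butyl group, a doubly bonded O5 and a single bond to S9. S9 is joined to C4, and C4 carries H4, one further hydrogen and a cyclopropyl ring of three carbons. On the right-hand side there are two molecules: S3 keeps its tert-butyl group and now holds O5, which bears the former H4, while C4 keeps its ring and is doubly bonded to S9.

As drawn, from left to right, this step is a syn elimination of a thiosulfinate over five centres, giving a thiocarbonyl compound and a sulfenic acid.

Which bonds have to change? The former H4 stands on O5 on the right-hand side, so H4-O5 forms. H4-C4 breaks, and S9-S3 breaks. C4-S9 rises to a double bond, and S3-O5 drops to a single bond. At the transition state the reacting atoms H4, C4, S9, S3 and O5 form a ring of five atoms. The drawing is silent on the order of these changes and on their price, and a sceptic asks for both.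

The terms of the calculation come next: the level is B3LYP-D3(BJ)/def2-SVP in the gas phase, the energies are given in electronic energy and a barrier is counted from the minimum at the reactant end of the path, unless something else is named. Throughout, the bond orders are of Wiberg's kind, in the IAO basis.

Begin with H4: how far does it stand from O5, and how firmly does C4 hold it? In the calculation, 3% of the way along the stretch of the path in which the bonds change, the electronic energy at B3LYP-D3(BJ)/def2-SVP in the gas phase lies 4.7 kcal/mol above the minimum at the reactant end of the path; H4-O5 measures 1.85 Å (bond order 0.07), H4-C4 measures 1.11 Å (0.86), S9-S3 measures 2.39 Å (0.68).

Where does the transition state lie? In the computed path, the transition state is reached at 41% of the stretch of the path in which the bonds change.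

And how far have the bonds come there? Judged by how far the bond changes have come at the transition state, 52% on average (under 40% early, over 60% late), the transition state is central; the per cent of the stretch says where it lies on the way, which is another measure.

How high does the saddle point stand? The calculation gives a 16.8 kcal/mol barrier at B3LYP-D3(BJ)/def2-SVP in the gas phase, in electronic energy, above the minimum at the reactant end of the path. Beside it stands a 27.7 kcal/mol barrier at ωB97M-V/def2-TZVP//B3LYP-D3(BJ)/def2-SVP in the gas phase, in electronic energy, above the minimum at the reactant end of the path.

Now the two bonds at H4: do H4-C4 and H4-O5 move as a pair, or one after the other? Along the path H4-C4 and H4-O5 change together.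

Does either of the two lead at the saddle point? H4-C4 and H4-O5 are about equally far along at the transition state.

What of S9-S3, the bond between the two sulfur atoms? S9-S3 has made half of its change by 42% of the stretch of the path in which the bonds change.

Now to the far side of the stretch: how much of H4-C4 and S9-S3 remains? In the calculation, 98% of the way along the stretch of the path in which the bonds change, the electronic energy at B3LYP-D3(BJ)/def2-SVP in the gas phase lies 8.2 kcal/mol above the minimum at the reactant end of the path; H4-O5 measures 0.99 Å (bond order 0.81), H4-C4 measures 2.05 Å (0.06), S9-S3 measures 2.94 Å (0.13).

For the whole step the computed balance is a 6.4 kcal/mol reaction energy at B3LYP-D3(BJ)/def2-SVP in the gas phase, in electronic energy, between the minima at the two ends of the path. Oxidised sulfur needs a larger basis than def2-SVP. On the same geometries the more reliable ωB97M-V/def2-TZVP gives this step a reaction energy of +13.9 kcal/mol.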